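In `CC[S:8]([CH2:7][CH3:6])=[N:5]S(=O)(=O)c1ccc(Br)cc1>>[CH2:6]=[CH2:7].CC[S:8][NH:5]S(=O)(=O)c1ccc(Br)cc1`, the bond H6-N5 forms, while H6-C6 and C7-S8 break. As drawn, from left to right, this step is a syn elimination of a sulfilimine over five centres, the nitrogen taking the beta hydrogen, giving an alkene and a sulfenamide. The left side is a single molecule, `CC[S:8]([CH2:7][CH3:6])=[N:5]S(=O)(=O)c1ccc(Br)cc1`. Its sulfur atom S8 carries two ethyl groups and a double bond to the nitrogen atom N5. Only one of the ethyl groups bears labels: its methylene carbon C7 is bonded to S8, and its methyl carbon C6 carries three hydrogens, one of which is H6. On this side N5 has no hydrogen. Its other substituent is a sulfonyl group, whose sulfur bears two doubly bonded oxygens and a benzene ring, and that ring has a bromine atom para to the sulfonyl group. No formal charge is drawn on either side of the reaction. The right side holds two molecules. One of them, `[CH2:6]=[CH2:7]`, is ethene, made up of C6 and C7 with two hydrogens on each carbon. C6-C7 rises to a double bond. The other, `CC[S:8][NH:5]S(=O)(=O)c1ccc(Br)cc1`, is the sulfenamide. Its sulfur S8 has two neighbours, the unlabelled ethyl group and N5, and the link between this sulfur and the nitrogen is drawn as a single bond. N5 has three neighbours on this side: S8, the former H6 and the sulfur of the sulfonyl group. Reaction energies are differences between the separate, relaxed molecules of the two sides; one set of geometries, optimised at B3LYP-D3(BJ)/def2-SVP, serves both levels; the energies are electronic, in the gas phase. This step's reaction energy is 6.8 kcal/mol at M06-2X/def2-TZVP and 7.8 kcal/mol at ωB97M-V/def2-TZVP: the reaction energy shifts by +1.0 kcal/mol. Among the 95 steps counted for this class, the same change of level shifts the reaction energy by +1.0 kcal/mol in the median, by +0.6 kcal/mol to +1.4 kcal/mol in eight of ten; this step is among those counted and lies inside that span. With a further step of this class in hand, add 1.0 kcal/mol to the value at M06-2X/def2-TZVP, and the result estimates that step's reaction energy at ωB97M-V/def2-TZVP, allowing 0.4 kcal/mol (how far that span reaches from its median); the margin is on the shift between the two levels alone, not on how accurate either level is. Worked on this step, 6.8 kcal/mol plus 1.0 kcal/mol makes 7.8 kcal/mol: the value at ωB97M-V/def2-TZVP, to the tenth; if the 1.0 kcal/mol is left out, the gap comes to 1.0 kcal/mol.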